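The two reactions are `C/[CH:9]=[C:5](\C)[CH:2]=O>>C[CH2:9][C:5](C)=[C:2]=O` and `C/[CH:9]=[C:5](\N)[CH:2]=O>>C[CH2:9][C:5](N)=[C:2]=O`. In each reactant the aldehyde carbon C2 carries H2 and is bonded to C5, and C5 is double-bonded to C9, which bears a methyl group. Set beside the product, C2-H2 breaks and C9-H2 forms, while C5-C9 drops to a single bond and C5-C2 rises to a double bond, which gives a ketene. The reacting atoms C2, C5, C9 and H2 make up a ring of four atoms at the saddle point. The one thing that differs is the group on C5: a methyl group in one member, an amino group in the other. C5 neither takes up nor gives up the hydrogen; it sits between the two carbons that do, and both bonds whose order changes meet at it.

The forecaster reasoned that the nitrogen lone pair delocalises toward the carbonyl group in the reactant (a mistake, since it delocalises onto C9 and the carbonyl group is only cross-conjugated) and that this should stabilise the amino reactant beyond what a methyl group could offer. It reasoned that this supposed delocalisation would be partly dismantled at the transition state, so that only a share of the stabilisation should be recovered there. The methyl group was thought to have nothing of note at stake on either side. The methyl member was therefore expected to have the smaller barrier.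

For what follows, energies are given in electronic energy at B3LYP-D3/TZVP in the gas phase, unless something else is named, and a barrier is counted from the reactant as the data set optimised it on its own. The energies are the RGD1 data set's own, at B3LYP-D3/TZVP; the set assigned each saddle point to its reaction with a trained classifier and reports no path followed from any of them at a DFT level; bond orders and charges are ours, at B3LYP-D3(BJ)/def2-SVP on the data set's geometries. On the two barriers: the blind forecast that the methyl member would have the lower barrier does not hold: the barrier in electronic energy at B3LYP-D3/TZVP in the gas phase (above the reactant as the data set optimised it on its own) for the methyl member, 70.5 kcal/mol, and that for the amino member, 69.8 kcal/mol, are about the same. The calculation finds that the barrier in electronic energy at B3LYP-D3/TZVP in the gas phase (above the reactant as the data set optimised it on its own) of the amino member and that of the methyl member lie 0.7 kcal/mol apart, which counts as about the same.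

The two saddle points can now be set side by side, beginning with the bond that breaks at C2, the neighbour of C5. The calculation finds that C2-H2 at the transition state of the methyl member, 1.39 Å, is shorter than that bond at the transition state of the amino member, 1.43 Å. For the bond that forms at C9, the other neighbour of C5, C9-H2 at the transition state of the methyl member, 1.55 Å, is longer than that bond at the transition state of the amino member, 1.49 Å. Within each member, C2-H2 at the transition state of the methyl member, 1.39 Å, is shorter than C9-H2, 1.55 Å, and C2-H2 at the transition state of the amino member, 1.43 Å, is shorter than C9-H2, 1.49 Å. On the position of the saddle point, the transition state is central in both members.

Next come the charges on the reacting atoms, where by bond order is meant the Wiberg bond order in the IAO basis, by charge the IAO charge, at B3LYP-D3(BJ)/def2-SVP on the data set's geometries. For the hydrogen that changes partners, the charge on H2 at the transition state of the methyl member, 0.05 e, and that at the transition state of the amino member, 0.07 e, are about the same. At the carbon that gives it up, the charge on C2 at the transition state of the amino member, 0.21 e, is more negative than that at the transition state of the methyl member, 0.27 e; at the carbon that receives it, the charge on C9 at the transition state of the amino member, -0.13 e, is more negative than that at the transition state of the methyl member, -0.05 e. There remains the energy of the product side, for which the calculation finds that the reaction energy in electronic energy at B3LYP-D3/TZVP in the gas phase (between the molecules of the two sides, each as the data set optimised it on its own) for the methyl member, 6.5 kcal/mol, is lower than that for the amino member, 16.6 kcal/mol.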